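`Clc1cccc(-c2ccc[n:1]c2)c1.C[C:4](=[O:2])[O:5][OH:6]`

On one side the reacting atom is the ring nitrogen N1, and on the other the reacting atoms form the chain O2, C4, O5, O6, H6: `Clc1cccc(-c2ccc[n:1]c2)c1.C[C:4](=[O:2])[O:5][OH:6]>>Clc1cccc(-c2ccc[n+:1]([O-:6])c2)c1.C[C:4]([OH:2])=[O:5]`. The step drawn here, read from left to right, is an oxidation of a pyridine at nitrogen to its N-oxide by a peracid.

N1 stands in a six-membered ring, bonded to two ring carbons that each bear a hydrogen, and it has no formal charge and no substituent of its own. One of those two carbons is bonded to the ring carbon that carries the second aromatic ring, a phenyl ring with a chlorine meta to the bond between the two rings. The other molecule is peracetic acid. Its C4 bears a methyl group, a double bond to O2 and a single bond to O5; O5 is joined by a single bond to O6, and O6 bears H6. In the step, O6 passes from O5 to N1: N1-O6 forms and O6-O5 breaks. H6 passes from O6 to O2 in the same step: O6-H6 breaks and H6-O2 forms. C4-O2 drops to a single bond, and O5-C4 rises to a double bond. In the product from the ring, N1 carries a formal positive charge and O6, bonded to N1 alone, a formal negative charge. The other product is acetic acid, with O2 as its hydroxyl oxygen and O5 as its carbonyl oxygen.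

Barriers are told in electronic energy, at B3LYP-D3(BJ)/def2-SVP; no structure was relaxed in a solvent model: each such model acts on the gas-phase geometries as they are; barriers are heights above the separated molecules. For this step the calculation gives a barrier of 12.5 kcal/mol in the gas phase and of 10.1 kcal/mol in a conductor-like polarizable continuum model of toluene, a shift of -2.4 kcal/mol with the change of medium. With 57 steps of this class counted, the median shift of the barrier is -2.4 kcal/mol; eight of ten lie between -2.8 kcal/mol and -1.7 kcal/mol; this step is one of the counted; it lies within that span. Should a further step of the class come up, the barrier in the conductor-like model of toluene is estimated as the one in the gas phase less 2.4 kcal/mol, the margin being 0.7 kcal/mol (so far does the span reach from its median); the margin is as wide as the shift scatters in the class and says nothing of a model's accuracy. Put to this step, the rule gives 12.5 kcal/mol less 2.4 kcal/mol, or 10.1 kcal/mol: to the tenth the barrier computed in the conductor-like model of toluene; without the 2.4 kcal/mol of the rule the gap is 2.4 kcal/mol.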